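`CCC(=O)/[CH:1]=[CH:6]/[CH2:5][O:4][C:9](N(C)C)=[CH2:3]`

A: C1 bears a ketone carbonyl and a double bond to C6, C5 is a methylene on O4, and C9 bears a dimethylamino group beside O4 and a double bond to C3: `CCC(=O)/[CH:1]=[CH:6]/[CH2:5][O:4][C:9](N(C)C)=[CH2:3]>>CCC(=O)[C@@H:1]([CH2:3][C:9](N(C)C)=[O:4])[CH:6]=[CH2:5]`.

B: Which bonds must change?

A: C3-C1 forms and O4-C5 breaks, while C9-O4 rises to a double bond and C5-C6 rises to a double bond. C3-C9 drops to a single bond, and C6-C1 drops to a single bond. As drawn, from left to right, this step is a Claisen-type [3,3]-sigmatropic rearrangement of an allyl vinyl or allyl aryl ether, sulfide or amine. At the saddle point C3, C9, O4, C5, C6 and C1 form a ring of six atoms in a chair.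

B: What would one expect from these structures?

A: The forecaster expected the nitrogen lone pair to make C3 strongly nucleophilic. It reasoned that C1 would be electron poor, mistaking it for the beta carbon of an enone; C1 is in fact the alpha carbon, and the electron-poor beta carbon is C6. The forecaster expected this supposed pairing to bring the barrier below that of a plain allyl vinyl ether.

B: And the energy of the whole step?

A: The forecaster reasoned that trading a carbon-carbon pi bond and a carbon-oxygen single bond for a carbon-oxygen pi bond and a carbon-carbon single bond would release energy. It argued that the tertiary amide of the product should be stabilised beyond the reactant. It expected the lost enone conjugation at C1 to work against this. The forecaster concluded that the step would be exothermic on balance.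

B: How high is the barrier, then?

A: In what follows, energies are given in electronic energy at ωB97M-V/def2-TZVP//B3LYP-D3(BJ)/def2-SVP in the gas phase and a barrier is counted from the reactant at its lowest located minimum, unless something else is named. The calculation gives a barrier of 24.5 kcal/mol above the reactant at its lowest located minimum, in electronic energy at ωB97M-V/def2-TZVP//B3LYP-D3(BJ)/def2-SVP in the gas phase. The blind forecast of 23.0 kcal/mol for the barrier in electronic energy above the reactant at its lowest located minimum at ωB97M-V/def2-TZVP//B3LYP-D3(BJ)/def2-SVP in the gas phase turned out 1.5 kcal/mol too low, which counts as a hit.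

B: And with zero-point energy?

A: The saddle point then lies at a barrier of 23.7 kcal/mol above the reactant at its lowest located minimum, in electronic energy with zero-point energy at ωB97M-V/def2-TZVP//B3LYP-D3(BJ)/def2-SVP in the gas phase.

B: What does the enthalpy of activation add?

A: The enthalpy of activation is the difference in enthalpy between the saddle point and the reactant, with zero-point and thermal terms included. Its value is a barrier of 23.4 kcal/mol above the reactant at its lowest located minimum, in enthalpy at ωB97M-V/def2-TZVP//B3LYP-D3(BJ)/def2-SVP in the gas phase.

B: Free energy?

A: The harmonic treatment gives a barrier of 25.2 kcal/mol above the reactant at its lowest located minimum, in free energy (harmonic, 1 atm) at ωB97M-V/def2-TZVP//B3LYP-D3(BJ)/def2-SVP in the gas phase. Treating the low modes at the molar standard state gives a barrier of 24.6 kcal/mol above the reactant at its lowest located minimum, in free energy (low modes after Grimme, 1 M) at ωB97M-V/def2-TZVP//B3LYP-D3(BJ)/def2-SVP in the gas phase.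

B: Same geometries, other levels?

A: The barrier in electronic energy above the reactant at its lowest located minimum in the gas phase, always with the saddle point and the minima on both sides as optimised at B3LYP-D3(BJ)/def2-SVP, comes to 19.2 kcal/mol at B3LYP-D3(BJ)/def2-SVP, 25.0 kcal/mol at M06-2X/6-31G(d), 23.6 kcal/mol at ωB97X-D/6-311+G(d,p), 24.5 kcal/mol at ωB97X-D/def2-TZVP and 24.5 kcal/mol at ωB97M-V/def2-TZVP.

B: What happens with a continuum around the molecule?

A: Going from the gas phase to the SMD (solvation model based on density) continuum model of acetonitrile at B3LYP-D3(BJ)/def2-SVP, in electronic energy, moves the barrier, counted from the reactant at its lowest located minimum, by 0.1 kcal/mol: the two values count as about the same.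

B: Where does the step lead?

A: The path has a reaction energy of -31.0 kcal/mol between the minima at the two ends of the path, in electronic energy at ωB97M-V/def2-TZVP//B3LYP-D3(BJ)/def2-SVP in the gas phase. The step has a reaction energy of -35.1 kcal/mol between the reactant and the product, each at its lowest located minimum, in electronic energy at ωB97M-V/def2-TZVP//B3LYP-D3(BJ)/def2-SVP in the gas phase. The blind forecast of -21.0 kcal/mol for the reaction energy in electronic energy between the reactant and the product, each at its lowest located minimum at ωB97M-V/def2-TZVP//B3LYP-D3(BJ)/def2-SVP in the gas phase turned out 14.1 kcal/mol too high.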